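`FC(F)[C@@:6]12O[C@@H:7]([CH:8]=[CH:1]1)[C:4](C(F)(F)F)=[C:3]2C(F)(F)F>>FC(F)[c:6]1o[cH:7][c:4](C(F)(F)F)[c:3]1C(F)(F)F.[CH:1]#[CH:8]`

`N#Cc1ccc([C@:6]23O[C@H:7]([CH:8]=[CH:1]2)[C:4](C(F)(F)F)=[C:3]3C(F)(F)F)cc1>>N#Cc1ccc(-[c:6]2o[cH:7][c:4](C(F)(F)F)[c:3]2C(F)(F)F)cc1.[CH:1]#[CH:8]`

The two reactions drawn here belong to one class: read from left to right, each is a retro-Diels-Alder loss of an alkyne from a 7-oxanorbornadiene to a furan.

The difluoromethyl member and the 4-cyanophenyl member share one skeleton and one set of reacting atoms. Each starts as a bicycle with C6 and C7 at the bridgeheads. Three bridges link those two carbons: a lone oxygen atom, the alkene made of C1 and C8, and the alkene made of C3 and C4. C6 is bonded to C1 and to C3, and C7 is bonded to C8 and to C4. C3 and C4 each carry a trifluoromethyl group, while C1, C7 and C8 each carry a hydrogen.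

In both reactions C6-C1 breaks and C7-C8 breaks. The remaining bonds of the core are redrawn: C8-C1 rises to a triple bond, C3-C4 drops to a single bond, C6-C3 rises to a double bond and C4-C7 rises to a double bond.

The one group that differs sits on C6: a difluoromethyl group in the difluoromethyl member, a 4-cyanophenyl group in the 4-cyanophenyl member. So the changed group stands directly on a reacting atom, one end of C6-C1. In the 4-cyanophenyl group, the cyano group stands on the benzene ring at the position opposite C6.

C1 and C8 leave as acetylene in both reactions. What remains is a furan that keeps each member's group on C6. That furan ring has five atoms, four carbons and the oxygen.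

No lower barrier is named where the two lie within 1.0 kcal/mol; the two barriers have the same kind of zero: the reactant at its lowest located minimum; all barriers here are electronic energies from one level, B3LYP-D3(BJ)/def2-SVP; no structure is optimised anew in the solvent model: the geometries are the gas-phase ones.

In the gas phase the calculation gives 37.0 kcal/mol for the difluoromethyl member and 34.8 kcal/mol for the 4-cyanophenyl member; between the two lies a gap of 2.2 kcal/mol, the 4-cyanophenyl member being the lower.

The barriers in a conductor-like polarizable continuum model of acetonitrile are 36.8 kcal/mol for the difluoromethyl member and 35.2 kcal/mol for the 4-cyanophenyl member: the 4-cyanophenyl member has the lower barrier, by 1.6 kcal/mol.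

From the gas phase to the conductor-like model of acetonitrile the difluoromethyl member's barrier moves by -0.2 kcal/mol and the 4-cyanophenyl member's by +0.4 kcal/mol: the gap (the 4-cyanophenyl member's barrier less the difluoromethyl member's) goes from -2.2 kcal/mol to -1.6 kcal/mol and so moves by 0.6 kcal/mol.

Among 202 counted pairs that 157 reactions of the class form, 0.2 kcal/mol is the median size of a barrier's move and 0.3 kcal/mol that of a gap's; eight of ten gaps move by 0.5 kcal/mol or less; counted over the 95 pairs whose gap is called in the gas phase: the same order in the conductor-like model of acetonitrile in 90, the other order in none, too close to call in 5; the count takes in this pair too.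

When a further pair of the class is taken up, the estimate of the gap in the conductor-like model of acetonitrile is the gap in the gas phase, to within 0.5 kcal/mol in eight cases of ten; the barriers themselves move no further in this class: 0.2 kcal/mol in the median against 0.3 kcal/mol; these numbers are on the change of medium alone, not on how true the continuum model is.

For this pair the gap's move is 0.6 kcal/mol: beyond the 0.5 kcal/mol that covers eight cases of ten; the pair's order holds: the 4-cyanophenyl member has the lower barrier in the gas phase and in the conductor-like model of acetonitrile.

How often such an estimate holds was counted on some computed cases of the class; for further cases it may hold less often.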